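In `O/[CH:9]=[CH:2]/[N:6]=[N+:4]=[CH-:1]` a hydroxyl group sits on C9, one end of the carbon-carbon double bond C9-C2. The other end, C2, is bonded to N6. N6 is bonded to the positively charged N4, and N4 is bonded to the terminal carbon C1, which is drawn with the negative charge. C1 and C9 are the two ends of a chain of five atoms.

What has to happen to reach `O[CH:9]1[CH:1]=[N:4][N:6]=[CH:2]1`? C9-C1 forms, so the chain closes on itself. C9-C2 drops to a single bond, C2-N6 rises to a double bond, and N6-N4 drops to a single bond. The hydroxyl group stays on C9, which now has two carbon neighbours in the ring. No atom leaves and none is transferred.

What shape does the saddle point have? There the reacting atoms form a ring of five atoms. The saddle point and the minima on both sides of it were optimised at B3LYP-D3(BJ)/def2-SVP in the gas phase; the other levels are single points on those structures.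

How is the barrier counted? Throughout, barriers are counted from the minimum at the reactant end of the path; unless something else is named they are given in electronic energy, in the gas phase, at B3LYP-D3(BJ)/def2-SVP.

What does a change of level do to the barrier of this one step? Taking the other levels one after another, going from B3LYP-D3(BJ)/def2-SVP to M06-2X/def2-TZVP//B3LYP-D3(BJ)/def2-SVP, in electronic energy in the gas phase, moves the barrier, counted from the minimum at the reactant end of the path, by 0.1 kcal/mol, which counts as about the same. For the remaining level, going from B3LYP-D3(BJ)/def2-SVP to ωB97M-V/def2-TZVP//B3LYP-D3(BJ)/def2-SVP, in electronic energy in the gas phase, lowers the barrier, counted from the minimum at the reactant end of the path, by 3.9 kcal/mol.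

How high is the barrier itself at each level? In the same order, the barrier in electronic energy above the minimum at the reactant end of the path in the gas phase, always with the saddle point and the minima on both sides as optimised at B3LYP-D3(BJ)/def2-SVP, comes to 17.7 kcal/mol at B3LYP-D3(BJ)/def2-SVP, 17.5 kcal/mol at M06-2X/def2-TZVP and 13.8 kcal/mol at ωB97M-V/def2-TZVP.

And how much energy separates the open chain from the closed ring? The geometry's own level yields a reaction energy of -28.1 kcal/mol in electronic energy between the minima at the two ends of the path at B3LYP-D3(BJ)/def2-SVP in the gas phase. The next level in the order comes to a reaction energy of -37.4 kcal/mol in electronic energy between the minima at the two ends of the path at M06-2X/def2-TZVP//B3LYP-D3(BJ)/def2-SVP in the gas phase. The calculation closes with a reaction energy of -42.3 kcal/mol in electronic energy between the minima at the two ends of the path at ωB97M-V/def2-TZVP//B3LYP-D3(BJ)/def2-SVP in the gas phase.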